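I begin with the drawing: `C[C:6](C)([C:8](=[O:3])[O-:9])[C:1](c1ccncc1)=[O:7]>>C[C:6](C)=[C:1](c1ccncc1)[O-:7].[C:8](=[O:3])=[O:9]`. C6 is the centre I look at. It carries two methyl groups, and it is bonded to both C8 and C1. C8 is the carboxylate carbon, with O3 and O9 on it, and the negative charge is drawn on O9. C1 is a ketone carbon, double-bonded to O7. It also bears a pyridine ring, a six-membered ring joined through the carbon opposite its nitrogen. C6 is thus bonded to two carbonyl carbons and holds no hydrogen.

On the right I find two species. One is carbon dioxide, built from C8, O3 and O9. The other holds a double bond between C6 and C1, and its negative charge is drawn on O7. I commit to that bookkeeping. C8-C6 breaks. C6-C1 rises to a double bond. C1-O7 drops to a single bond. O9-C8 rises to a double bond. The pyridine ring is drawn alike on both sides.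

The step drawn here, read from left to right, is a loss of carbon dioxide from a beta-keto carboxylate.

There is one saddle point here, and I want to know which numbers the word barrier can stand for. How high is it above the reactant? Where does it land as I pass from one kind of energy to the next? Where does the step end?

I fix my terms now: unless something else is named, an energy here is an electronic energy at ωB97M-V/def2-TZVP on geometries from B3LYP-D3(BJ)/ma-def2-SVP (with p functions on hydrogen) in a conductor-like polarizable continuum model of water and a barrier is counted from the reactant at its lowest located minimum; the geometries were optimised in that medium too.

I start from the bare electronic energy, and the calculation finds a barrier that comes to 23.7 kcal/mol above the reactant at its lowest located minimum, in electronic energy at ωB97M-V/def2-TZVP//B3LYP-D3(BJ)/ma-def2-SVP (with p functions on hydrogen) in a conductor-like polarizable continuum model of water. Adding zero-point energy brings me to a barrier that comes to 21.1 kcal/mol above the reactant at its lowest located minimum, in electronic energy with zero-point energy at ωB97M-V/def2-TZVP//B3LYP-D3(BJ)/ma-def2-SVP (with p functions on hydrogen) in a conductor-like polarizable continuum model of water. Enthalpy is the next kind, and here I have a barrier that comes to 21.7 kcal/mol above the reactant at its lowest located minimum, in enthalpy at ωB97M-V/def2-TZVP//B3LYP-D3(BJ)/ma-def2-SVP (with p functions on hydrogen) in a conductor-like polarizable continuum model of water. I go on to free energy, where the harmonic treatment gives a barrier that comes to 20.0 kcal/mol above the reactant at its lowest located minimum, in free energy (harmonic, 1 atm) at ωB97M-V/def2-TZVP//B3LYP-D3(BJ)/ma-def2-SVP (with p functions on hydrogen) in a conductor-like polarizable continuum model of water. Next I take up the low modes, and their treatment gives a barrier that comes to 20.3 kcal/mol above the reactant at its lowest located minimum, in free energy (low modes after Grimme, 1 atm) at ωB97M-V/def2-TZVP//B3LYP-D3(BJ)/ma-def2-SVP (with p functions on hydrogen) in a conductor-like polarizable continuum model of water.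

One choice remains. The standard state names the reference pressure or concentration of a species to which its free energy is referred. With the molar standard state, the harmonic treatment gives a barrier that comes to 20.0 kcal/mol above the reactant at its lowest located minimum, in free energy (harmonic, 1 M) at ωB97M-V/def2-TZVP//B3LYP-D3(BJ)/ma-def2-SVP (with p functions on hydrogen) in a conductor-like polarizable continuum model of water. The same standard state, with the low modes treated as before, gives a barrier that comes to 20.3 kcal/mol above the reactant at its lowest located minimum, in free energy (low modes after Grimme, 1 M) at ωB97M-V/def2-TZVP//B3LYP-D3(BJ)/ma-def2-SVP (with p functions on hydrogen) in a conductor-like polarizable continuum model of water.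

Now I turn to where the step leads. The path shows a reaction energy that comes to 21.0 kcal/mol between the minima at the two ends of the path, in electronic energy at ωB97M-V/def2-TZVP//B3LYP-D3(BJ)/ma-def2-SVP (with p functions on hydrogen) in a conductor-like polarizable continuum model of water. The step has a reaction energy that comes to 20.5 kcal/mol between the minima at the two ends of the path, in electronic energy at B3LYP-D3(BJ)/ma-def2-SVP (with p functions on hydrogen) in a conductor-like polarizable continuum model of water.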